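Let's begin at the reactant end of the path, before any bond has started to change. Take the reaction with its labels in front of you: `COC(=O)[C:6]1=[CH:7][C@H:2]2[C@@H]([Se]C)C[C@@H:4]1[O:9][C:1]2=O>>COC(=O)[C:6]1=[CH:4]C[C@H]([Se]C)[CH:2]=[CH:7]1.O=[C:1]=[O:9]`. The step drawn here, read from left to right, is a retro-Diels-Alder loss of carbon dioxide from the bicyclic adduct of a 2-pyrone and an alkene.

What is the reactant? It is `COC(=O)[C:6]1=[CH:7][C@@H:2]2[C:1](=O)[O:9][C@H:4]1C[C@@H]2[Se]C`, one molecule with two bridgehead carbons, C2 and C4. How are those bridgeheads joined? By three bridges of two atoms each. One is the lactone link: C2 carries the carbonyl carbon C1, C1 carries O9, and O9 is bonded to C4. Another is the alkene unit, with C7 on C2, C6 on C4, and the double bond C7-C6 between them. The remaining bridge is a saturated pair of carbons: one bears a methylselanyl group and is bonded to C2, and the other is a methylene carbon bonded to C4. C2, C7, C6, C4 and those two saturated carbons make a six-membered carbocycle.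

What sits at the reacting atoms? C6 bears the methyl ester group and no hydrogen. C7, C2 and C4 each bear one hydrogen. C2 has the selenium-bearing carbon as its neighbour, and C4 has the methylene carbon. C1 carries the carbonyl oxygen.

Which bonds go? Two bonds break: C2-C1 and C4-O9. The lactone link leaves as `O=[C:1]=[O:9]`, and there O9-C1 rises to a double bond. In the remaining ring, C2-C7 rises to a double bond, C6-C4 rises to a double bond, and C7-C6 drops to a single bond.

What does that ring look like at the product end? It is `COC(=O)[C:6]1=[CH:4]C[C@H]([Se]C)[CH:2]=[CH:7]1`, a six-membered ring with the two double bonds C2-C7 and C6-C4, joined through the single bond C7-C6. The ester group stays on C6. The methylselanyl group stays on its carbon, next to C2, and the methylene carbon stands between that carbon and C4.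

So how far have the two breaking bonds come at the saddle point, and where does this step stand among its like?

A bond's progress is the share made of its change in Wiberg bond order from end to end of the path; the energies, electronic, in the gas phase, at B3LYP-D3(BJ)/def2-SVP, count from the minimum at the reactant end of the path. 29.6 kcal/mol up to the saddle point, -11.9 kcal/mol from end to end of the path. At the saddle point C2-C1 measures 1.82 Å (bond order 0.56) and C4-O9 measures 2.11 Å (bond order 0.30). The 246 steps of its class, computed alike, have a median of 54% for how far the two breaking bonds have come at the saddle point, and eight of ten lie between 53% and 55%; here it is 53% on the mean: this step lies at the lower edge of that span, within a point of its end. Halved at the median of their reaction energies, -9.5 kcal/mol, these steps show a median of 54% at the saddle points of the more downhill half and of 54% in the other half: within a point of each other: in this class the two halves do not part; this step is of the more downhill half. Three classes computed alike, in the order of their median reaction energies, each with that median and with the median of how far the bonds have come at its saddle points: 156 steps of the kind a reduction of a carbonyl group by a borane (hydride from boron to carbon): -41.2 kcal/mol, 31%; this step's own class, 246 steps: -9.5 kcal/mol, 54%; 35 steps of the kind a [2+2] cycloreversion of a cyclobutanone to a ketene and an alkene: +22.7 kcal/mol, 52%. Over the steps of this step's class the bond in C2-C1's place is the further along at the saddle point in 0 of every 100, the one in C4-O9's place in 100; in 0 the two are level or no call can be made; in this step C4-O9 is the further along. Within one point of the median of this step's class: there lie eight of ten or more of its steps, and so much a next step of the class has to allow for.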